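The alkyne `C[C:7]#[C:8]c1ccc(Br)cc1` carries a methyl group on C7 and a bromophenyl group on C8, with the bromine para to the triple bond. The partner `[CH:5]#[N+:4][NH-:6]` has a hydrogen on C5 and a hydrogen on N6. N4 stands between those two atoms with the formal positive charge, and N6 bears the formal negative charge.

What do these two molecules make? The whole step is drawn as `[CH:5]#[N+:4][NH-:6].C[C:7]#[C:8]c1ccc(Br)cc1>>C[c:7]1[cH:5][n:4][nH:6][c:8]1-c1ccc(Br)cc1`. The step drawn here, read from left to right, is a 1,3-dipolar cycloaddition of a nitrile imine to an alkyne. Two bonds form, C5-C7 and N6-C8, so the methyl-bearing carbon joins C5 and the aryl-bearing carbon joins N6. The product holds a five-membered ring of C5, N4, N6, C8 and C7, and it still has its hydrogens on C5 and N6. At the saddle point the reacting atoms form a ring of five atoms.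

Where was that saddle point found? It and the minima on both sides were optimised at B3LYP-D3(BJ)/def2-SVP in gas phase, and each further level here is a single point on those structures. Unless something else is named, an energy here is an electronic energy at B3LYP-D3(BJ)/def2-SVP in the gas phase and a barrier is counted from the complex of the two partners.

How high is the barrier to this ring? The calculation finds a barrier that comes to 14.2 kcal/mol in electronic energy above the complex of the two partners at B3LYP-D3(BJ)/def2-SVP in the gas phase. And what separates the two ends of the path? The step has a reaction energy that comes to -99.7 kcal/mol in electronic energy between the minima at the two ends of the path at B3LYP-D3(BJ)/def2-SVP in the gas phase.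

What does B3LYP/6-31G(d), which carries another basis set, make of these structures? This single point brings a barrier that comes to 14.8 kcal/mol in electronic energy above the complex of the two partners at B3LYP/6-31G(d)//B3LYP-D3(BJ)/def2-SVP in the gas phase. For the two ends of the path it brings a reaction energy that comes to -97.4 kcal/mol in electronic energy between the minima at the two ends of the path at B3LYP/6-31G(d)//B3LYP-D3(BJ)/def2-SVP in the gas phase. How far apart do the two barriers stand? Set against B3LYP-D3(BJ)/def2-SVP, B3LYP/6-31G(d)//B3LYP-D3(BJ)/def2-SVP moves the barrier, counted from the complex of the two partners, by 0.6 kcal/mol: the two values count as about the same; both barriers are in electronic energy in the gas phase.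

One single point remains. What barrier does it assign to this saddle point? This single point yields a barrier that comes to 13.3 kcal/mol in electronic energy above the complex of the two partners at PBE0-D3(BJ)/def2-SVP//B3LYP-D3(BJ)/def2-SVP in the gas phase. Between the ends of the path it yields a reaction energy that comes to -110.8 kcal/mol in electronic energy between the minima at the two ends of the path at PBE0-D3(BJ)/def2-SVP//B3LYP-D3(BJ)/def2-SVP in the gas phase. And the distance between these two barriers? Set against B3LYP-D3(BJ)/def2-SVP, PBE0-D3(BJ)/def2-SVP//B3LYP-D3(BJ)/def2-SVP moves the barrier, counted from the complex of the two partners, by 0.9 kcal/mol: the two values count as about the same; both barriers are in electronic energy in the gas phase.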